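Question: how does `CCOCCO` break up into `C=C`, `[H][H]` and `O=CCO`, where on the path does the transition state lie, and how high is the barrier?

The labelled reaction is `OC[CH2:6][O:1][CH2:4][CH3:8]>>[CH2:8]=[CH2:4].[H][H].OC[CH:6]=[O:1]`. The ether oxygen O1 sits between two carbons. On one side is C6, a methylene carbon that carries H6 and is joined to the carbon of the hydroxymethyl group. On the other side is C4, the methylene of an ethyl group, and C4 is joined to the methyl carbon C8, which carries H8. Counting round from H6 through C6, O1, C4 and C8 to H8 gives six atoms, so the reacting atoms can close a ring of six. Within that ring C8-H8 breaks, C6-H6 breaks and C4-O1 breaks, while H8-H6 forms. C8-C4 rises to a double bond and O1-C6 rises to a double bond.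

What would one expect from the drawings alone? The forecaster reasoned that H6 would leave C6 in a hydride-like way, helped by the lone pairs of the neighbouring oxygen. It reasoned that H8 would be the proton-like partner. The forecaster thought the methyl carbon-hydrogen bond should be the reluctant one, yet it expected this bond to be stretched before the two hydrogens could bind each other. The forecaster judged that making a hydrogen molecule out of two carbon-hydrogen bonds inside a constrained ring would be costly, and it expected a high barrier. It expected a transition state close to the products. It expected one continuous passage with no resting place on the way.

Two conventions are needed for the path. On the quantities that describe the bonds, by bond order is meant the Wiberg bond order in the IAO basis, by charge the IAO charge. On the energies, what follows is electronic energy at B3LYP-D3(BJ)/def2-SVP in the gas phase wherever nothing else is named, with each barrier counted from the minimum at the reactant end of the path.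

Now follow the ring from the reactant end. The thing to look at near the middle is how the two hydrogens stand between their carbons and each other, and how long the carbon-oxygen bond has become: 49% into the stretch of the path in which the bonds change, the electronic energy at B3LYP-D3(BJ)/def2-SVP in the gas phase stands at 71.2 kcal/mol above the minimum at the reactant end of the path; H8-H6 is 1.07 Å long (bond order 0.28), C8-H8 is 1.34 Å long (0.57), C4-O1 is 2.14 Å long (0.44), C6-H6 is 1.35 Å long (0.57). How do the two carbon-hydrogen bonds relate to each other? The calculation gives a plain answer: along the path C8-H8 and C6-H6 change together. On the sequence that the forecaster committed to, the blind forecast that C8-H8 would change before H8-H6 along the path has the numbers leaning in its favour: they put C8-H8 ahead, though not by enough on every measure for a firm call.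

Where does the top of the path lie? According to the calculation, the transition state lies at 58% of the stretch of the path in which the bonds change. On its position, the blind forecast that the transition state would be late holds: judged by how far the bond changes have come, the transition state is late.

How high is it? The calculation gives a 74.6 kcal/mol barrier in electronic energy above the minimum at the reactant end of the path at B3LYP-D3(BJ)/def2-SVP in the gas phase. A single-point energy on the same geometry gives an 80.7 kcal/mol barrier in electronic energy above the minimum at the reactant end of the path at ωB97M-V/def2-TZVP//B3LYP-D3(BJ)/def2-SVP in the gas phase. As for the height, the blind forecast of 70.0 kcal/mol for the barrier in electronic energy above the minimum at the reactant end of the path at B3LYP-D3(BJ)/def2-SVP in the gas phase came out 4.6 kcal/mol too low.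

Beyond the top, what remains to be looked at is the separation of the three fragments, that is, the distance of each hydrogen from its former carbon and of C4 from O1: 99% into the stretch of the path in which the bonds change, the electronic energy at B3LYP-D3(BJ)/def2-SVP in the gas phase stands at 60.7 kcal/mol above the minimum at the reactant end of the path; H8-H6 is 0.77 Å long (bond order 0.91), C8-H8 is 1.99 Å long (0.05), C4-O1 is 2.36 Å long (0.05), C6-H6 is 2.19 Å long (0.03).

Does the path pause anywhere between these points? On the shape of the path, the blind forecast that the path would run in one stage holds: along the path the bonds change in one stage.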